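`CO/[CH:1]=[CH:7]/[CH:4]=[CH:3]/C.N#C[C:8]#[CH:5]`

The question is what happens to the barrier and to the transition state of this ring closure when the methoxy group on C1 is exchanged for an acetoxy group.

The ring of six atoms in which the bonds change runs C1, C7, C4, C3, C5, C8. Four of these carbons come from the diene, `C/C=C/C=C/OC` in the methoxy member and `C/C=C/C=C/OC(C)=O` in the acetoxy member, and two come from the alkyne `C#CC#N`. For the methoxy member the whole change reads `CO/[CH:1]=[CH:7]/[CH:4]=[CH:3]/C.N#C[C:8]#[CH:5]>>CO[C@@H:1]1[CH:7]=[CH:4][C@H:3](C)[CH:5]=[C:8]1C#N`. Two bonds form, C3-C5 and C1-C8. C4-C7 rises to a double bond, C3-C4 drops to a single bond, C7-C1 drops to a single bond, and C5-C8, a triple bond as drawn, ends as a double bond.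

The group that varies is bonded through its oxygen directly to C1, an atom of the new bond C1-C8. C3, at the other end of the diene, carries a methyl group and C8 a cyano group, in both members alike. Several things are open. How high is the barrier in each member? Which of the two new bonds has come further at the transition state, and does the group on C1 alter that? Where does the step end?

The energies come first. The level is ωB97M-V/def2-TZVP//B3LYP-D3(BJ)/def2-SVP in the gas phase and the energies are given in electronic energy, unless something else is named; a barrier is counted from the separated molecules. In the calculation, from the methoxy member to the acetoxy member the barrier in electronic energy above the separated molecules at ωB97M-V/def2-TZVP//B3LYP-D3(BJ)/def2-SVP in the gas phase goes down by 1.2 kcal/mol, from 16.7 kcal/mol to 15.5 kcal/mol.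

Now the transition states, and with them the bonds. By bond order is meant the Wiberg bond order in the IAO basis, at B3LYP-D3(BJ)/def2-SVP. The group varied stands on C1, and the bond to ask about is C1-C8, set against the other new bond, C3-C5. How do these two stand in the methoxy member? C3-C5 is further along than C1-C8 at the transition state of the methoxy member. And in the acetoxy member? At the transition state of the acetoxy member, C1-C8 is less advanced than C3-C5. How do the members compare in the progress of these bonds? Set side by side, the two members are about the same in the mean share of their change in bond order that the two forming bonds have made, the share of its change in bond order that C3-C5 has made and the share of its change in bond order that C1-C8 has made, all at the transition state. As for the place of the saddle point on the path, the transition state is early in both members.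

How evenly do the two new bonds change? On that measure, the synchronicity at the transition state of the acetoxy member, 0.58, is larger than that at the transition state of the methoxy member, 0.52.

The drawn product has a ring of six atoms with double bonds at C4-C7 and C5-C8. For the end of the step, the reaction energy in electronic energy between the separate, relaxed molecules of the two sides at ωB97M-V/def2-TZVP//B3LYP-D3(BJ)/def2-SVP in the gas phase for the acetoxy member, -65.2 kcal/mol, is lower than that for the methoxy member, -61.5 kcal/mol.

What of the barriers at the level of the optimised geometries? The barrier in electronic energy above the separated molecules at B3LYP-D3(BJ)/def2-SVP in the gas phase for the acetoxy member, 8.1 kcal/mol, is lower than that for the methoxy member, 9.3 kcal/mol.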